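`O=CC[N:3]1CCCC1.CO[CH2:7][Br:1]`

Notes to self on this step. On the amine side the reacting atom is N3, a ring nitrogen with three carbon neighbours: two belong to the pyrrolidine ring, and the third starts a short arm that ends in an aldehyde group. On the other partner, C7 is a methylene carbon with Br1 on one side and the oxygen of a methoxy group on the other.

The step as drawn: `O=CC[N:3]1CCCC1.CO[CH2:7][Br:1]>>CO[CH2:7][N+:3]1(CC=O)CCCC1.[Br-:1]`.

As drawn, from left to right, this step is a Menshutkin reaction (an amine with an alkyl halide).

N3-C7 forms and C7-Br1 breaks. N3 ends up with four carbon neighbours and a formal positive charge, and Br1 leaves as free bromide.

From the structures alone, the oxygen next to C7 should matter most. Its lone pair would feed into the empty orbital developing at C7 as the carbon-bromine bond stretched. The forecaster reasoned that this bond could therefore stretch before N3 came close. C7-Br1 was expected to change ahead of N3-C7. The carbonyl on the arm should pull some electron density from N3 and push the barrier up. The forecaster judged that the oxygen at C7 would outweigh that effect. A late transition state was expected, with bromide largely detached and the new bond still long. The path should run in one stage through a single transition state.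

Now the path itself. What follows is electronic energy at B3LYP-D3(BJ)/ma-def2-SVP (with p functions on hydrogen) in a conductor-like polarizable continuum model of acetonitrile wherever nothing else is named, with each barrier counted from the complex of the two partners; the geometries were optimised in that medium too. Also, by bond order is meant the Wiberg bond order in the IAO basis.

Look at the two labelled bonds, N3-C7 and C7-Br1: 2% into the stretch of the path in which the bonds change, the electronic energy at B3LYP-D3(BJ)/ma-def2-SVP (with p functions on hydrogen) in a conductor-like polarizable continuum model of acetonitrile stands at 1.3 kcal/mol above the complex of the two partners; N3-C7 is 2.92 Å long (bond order 0.03), C7-Br1 is 2.18 Å long (0.73).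

Where does the transition state lie? The transition state comes at 31% of the stretch of the path in which the bonds change.

Same two bonds at that spot: 31% into the stretch of the path in which the bonds change, the electronic energy at B3LYP-D3(BJ)/ma-def2-SVP (with p functions on hydrogen) in a conductor-like polarizable continuum model of acetonitrile stands at 3.3 kcal/mol above the complex of the two partners; N3-C7 is 2.59 Å long (bond order 0.13), C7-Br1 is 2.54 Å long (0.41).

The point at 31% of that stretch is not the path's end: its energy stands 22.6 kcal/mol above the minimum at the product end of the path. The calculation gives a -19.3 kcal/mol reaction energy in electronic energy between the minima at the two ends of the path at B3LYP-D3(BJ)/ma-def2-SVP (with p functions on hydrogen) in a conductor-like polarizable continuum model of acetonitrile.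

How high is the climb? The path has a 3.3 kcal/mol barrier in electronic energy above the complex of the two partners at B3LYP-D3(BJ)/ma-def2-SVP (with p functions on hydrogen) in a conductor-like polarizable continuum model of acetonitrile. Beside it stands a 6.6 kcal/mol barrier in electronic energy above the complex of the two partners at ωB97M-V/def2-TZVP//B3LYP-D3(BJ)/ma-def2-SVP (with p functions on hydrogen) in a conductor-like polarizable continuum model of acetonitrile.

For the height, the blind forecast of 10.0 kcal/mol for the barrier in electronic energy above the complex of the two partners at B3LYP-D3(BJ)/ma-def2-SVP (with p functions on hydrogen) in a conductor-like polarizable continuum model of acetonitrile came out 6.7 kcal/mol too high.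

Where does the saddle point sit between the two ends? The blind forecast that the transition state would be late does not hold: judged by how far the bond changes have come, the transition state is early.

Do N3-C7 and C7-Br1 change together or one after the other? The forecast that C7-Br1 would change before N3-C7 along the path holds: along the path N3-C7 lags behind C7-Br1. C7-Br1 is further along than N3-C7 at the transition state. Bond by bond, C7-Br1 reaches half of its change at 31% of the stretch of the path in which the bonds change, and N3-C7 reaches half of its change at 66% of that stretch.

And the overall shape of the path? The blind forecast that the path would run in one stage holds: along the path the bonds change in one stage.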